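`FC(F)[c:11]1[cH:1][cH:5][cH:12][c:3]([O:4][CH2:2][CH:6]=[CH2:8])[cH:9]1`

The forecaster thought at once of an allyl group migrating from the ether oxygen to a ring carbon in a single pericyclic event. What could be said of the barrier from the structures alone? The forecaster reasoned that the ring must give up its special stabilisation on the way to the saddle point. It reasoned that the difluoromethyl group on C11 would get in the way of the approaching allyl terminus at the neighbouring C9, and that its pull on electrons should make that ring position a poorer nucleophile. Both effects were expected to put the barrier somewhat above that of an unsubstituted allyl aryl ether. On the partial bonds, the forecaster thought that the polar and weaker carbon-oxygen bond would stretch readily, and it expected the new carbon-carbon bond to be long as well. The forecaster judged that two partial bonds of like length and a ring only partly changed should mean a central transition state.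

What do the drawn structures themselves fix? The reactant `FC(F)[c:11]1[cH:1][cH:5][cH:12][c:3]([O:4][CH2:2][CH:6]=[CH2:8])[cH:9]1` carries the allyl chain on O4, and the product `FC(F)[C:11]1=[CH:1][CH:5]=[CH:12][C:3](=[O:4])[C@H:9]1[CH2:8][CH:6]=[CH2:2]` carries it on C9. C9-C8 forms and O4-C2 breaks. The saddle point has a chair shape.

How long is the new bond at that saddle point? The optimised structure has C9-C8 at 2.20 Å at the transition state, on the way to C9-C8 at 1.57 Å at the product end of the path. The blind forecast of 2.20 Å for C9-C8 at the transition state is exactly the calculated value and counts as a hit. And the bond to oxygen? It starts with O4-C2 at 1.42 Å at the reactant end of the path and reaches O4-C2 at 2.13 Å at the transition state. On this second distance, the forecast of 2.25 Å for O4-C2 is 0.12 Å longer than the calculated value and counts as a hit.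

Lengths alone do not tell how far each bond has changed, and a measure has to be agreed on: by bond order is meant the Wiberg bond order in the IAO basis, by charge the IAO charge, at B3LYP-D3(BJ)/def2-SVP. By that measure C9-C8 has made 39% of its change in bond order at the transition state, while O4-C2 has made 70% of its change in bond order. Which of the two runs in front? O4-C2 is further along than C9-C8 at the transition state. The motion across the saddle point belongs to a single imaginary frequency of 373i cm-1, and in it C9-C8 makes up 50% of the stretching of the two forming and breaking bonds in the imaginary mode. Does the oxygen take up charge as its bond opens? The calculation finds -0.33 e on O4 at the reactant end of the path and -0.44 e on O4 at the transition state. How far along is the pair as a whole? Here the two forming and breaking bonds have made 55% of their change in bond order on average. As to where the saddle point lies, the blind forecast that the transition state would be central holds: this is a central transition state.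

What remains is the height, and before any energy its convention has to be stated: what follows is electronic energy at M06-2X/def2-TZVP on geometries from B3LYP-D3(BJ)/def2-SVP in the gas phase wherever nothing else is named, with each barrier counted from the reactant at its lowest located minimum. How much does the answer depend on the method? With the geometries kept as they are, on the geometries optimised at B3LYP-D3(BJ)/def2-SVP, the saddle point's and those of the minima on both sides, the barrier in electronic energy above the reactant at its lowest located minimum in the gas phase comes to 32.6 kcal/mol at B3LYP-D3(BJ)/def2-SVP, 30.9 kcal/mol at B3LYP-D3(BJ)/def2-TZVP, 40.7 kcal/mol at M06-2X/6-31G(d), 38.9 kcal/mol at ωB97X-D/def2-TZVP and 40.7 kcal/mol at M06-2X/def2-TZVP. The blind forecast of 36.0 kcal/mol for the barrier in electronic energy above the reactant at its lowest located minimum at M06-2X/def2-TZVP//B3LYP-D3(BJ)/def2-SVP in the gas phase lies 4.7 kcal/mol under the calculated value.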